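Notes to self, for the level comparison on this ethyl shift. In `C[CH2:3][C:2](C)(C)[NH:9]/[CH:7]=[CH:6]/N` the carbon C2 carries two methyl groups, an ethyl group attached through its methylene C3, and the nitrogen N9, and it has no hydrogen of its own. N9 holds one hydrogen and connects C2 to C7. C7 and C6 share the double bond, and C6 bears a primary amino group and one hydrogen.

The step as drawn: `C[CH2:3][C:2](C)(C)[NH:9]/[CH:7]=[CH:6]/N>>C[CH2:3][C@@H:6](N)/[CH:7]=[NH+:9]\[C-:2](C)C`. Reading it off, C2-C3 breaks and C3-C6 forms, so the ethyl group ends up on C6, which still holds the amino group. C7-C6 drops to a single bond, and C7-N9 rises to a double bond. The product is drawn with a formal positive charge on N9 and a formal negative charge on C2, and C2 keeps its two methyl groups. No hydrogen changes place between the two drawn sides.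

The saddle point of this step and the minima on both sides were optimised at B3LYP-D3(BJ)/def2-SVP, and the other levels here are single points on those geometries. Three things are open. What does leaving the geometry's own level do to the barrier? How high is the barrier at each level? How far apart in energy are the two ends of the path at each level?

Energies are given in electronic energy at B3LYP-D3(BJ)/def2-SVP in the gas phase, unless something else is named, and a barrier is counted from the minimum at the reactant end of the path. Shifts come first. The first single point keeps the basis set of the optimisation. Here, in electronic energy in the gas phase, the change from B3LYP-D3(BJ)/def2-SVP to B3LYP/def2-SVP//B3LYP-D3(BJ)/def2-SVP raises the barrier, counted from the minimum at the reactant end of the path, by 2.4 kcal/mol. The second single point changes both the functional and the basis set. For this one, in electronic energy in the gas phase, the change from B3LYP-D3(BJ)/def2-SVP to ωB97M-V/def2-TZVP//B3LYP-D3(BJ)/def2-SVP raises the barrier, counted from the minimum at the reactant end of the path, by 7.2 kcal/mol.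

Now the barriers themselves, with the geometry's own level at the head of the list. On the geometries optimised at B3LYP-D3(BJ)/def2-SVP, the saddle point's and those of the minima on both sides, the barrier in electronic energy above the minimum at the reactant end of the path in the gas phase comes to 66.6 kcal/mol at B3LYP-D3(BJ)/def2-SVP, 69.0 kcal/mol at B3LYP/def2-SVP and 73.9 kcal/mol at ωB97M-V/def2-TZVP.

That leaves the two ends of the path. The optimisation level comes with a 29.2 kcal/mol reaction energy in electronic energy between the minima at the two ends of the path at B3LYP-D3(BJ)/def2-SVP in the gas phase. Next comes a 28.5 kcal/mol reaction energy in electronic energy between the minima at the two ends of the path at B3LYP/def2-SVP//B3LYP-D3(BJ)/def2-SVP in the gas phase. The final entry is a 35.2 kcal/mol reaction energy in electronic energy between the minima at the two ends of the path at ωB97M-V/def2-TZVP//B3LYP-D3(BJ)/def2-SVP in the gas phase.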